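`[H]/[N:2]=[C:6](\C)[CH:1](C)[CH:9](N)[NH2:3]`

In this step a methyl group and the imine nitrogen N2, which carries one hydrogen, sit on C6; next door, C1 bears a methyl group and a hydrogen and is tied to C9, which holds a hydrogen and two amino groups, one of them N3: `[H]/[N:2]=[C:6](\C)[CH:1](C)[CH:9](N)[NH2:3]>>C/[C:6]([NH2:2])=[CH:1]\C.[H]/[N:3]=[CH:9]/N`. The bonds that change in this step: a hydrogen-nitrogen bond forms, a carbon-carbon bond breaks, a hydrogen-nitrogen bond breaks, a carbon-carbon single bond becomes a double bond, a carbon-nitrogen single bond becomes a double bond and a carbon-nitrogen double bond becomes a single bond; the members of its class, steps that start from one molecule, drawn from a public data set and recomputed here, share this pattern. The sorting looks at the changing bonds and at which of them share an atom, at nothing beyond in the molecule; the members hold up to 10 non-hydrogen atoms. The starting material is one open-chain molecule, with an imine at one end and a carbon bearing two amino groups at the other. N3 is the amino nitrogen that gives up H3, and N2 is the imine nitrogen that takes it: H3-N3 breaks and N2-H3 forms. C1-C9, the link between the two ends of the chain, breaks as well, and the molecule comes apart in two. On one side C9-N3 rises to a double bond; on the other C6-C1 rises to a double bond and C6-N2 drops to a single bond. At the saddle point the reacting atoms H3, N2, C6, C1, C9 and N3 form a ring of six atoms. Two molecules leave the step: the enamine `C/[CH:1]=[C:6](\C)[NH2:2]`, with N2 now an amino group on C6, and formamidine `[H]/[N:3]=[CH:9]/N`, with N3 now an imine nitrogen on C9 beside the other amino group. Geometries from B3LYP-D3(BJ)/def2-SVP; on them electronic energies in the gas phase, barriers from the minimum at the reactant end of the path. At M06-2X/def2-TZVP this step's barrier is 31.8 kcal/mol, at ωB97M-V/def2-TZVP 34.0 kcal/mol: a move by +2.2 kcal/mol. For that change the class's median is +1.7 kcal/mol over 46 steps computed alike; eight of ten lie between +1.1 kcal/mol and +2.3 kcal/mol; this step lies inside that span. Take the barrier at M06-2X/def2-TZVP of a next step computed alike and add the median of its class; the barrier at ωB97M-V/def2-TZVP should lie within 0.6 kcal/mol of that: eight of ten or more of the counted steps lay inside. Left as it stands, this step's 31.8 kcal/mol at M06-2X/def2-TZVP lies 2.2 kcal/mol from its barrier at ωB97M-V/def2-TZVP; the class's median added gives a sum of 33.5 kcal/mol, 0.5 kcal/mol away: within the allowance. This step belongs to the 46 steps counted.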